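`N#Cc1ccc([N:9]=[N+:7]=[N-:2])cc1.c1csc([C:6]#[CH:1])c1`

Two bonds have to be made here, N9-C6 and N2-C1, and none has to be broken. The reaction as drawn: `N#Cc1ccc([N:9]=[N+:7]=[N-:2])cc1.c1csc([C:6]#[CH:1])c1>>N#Cc1ccc(-[n:9]2[n:7][n:2][cH:1][c:6]2-c2cccs2)cc1`. As drawn, from left to right, this step is a 1,3-dipolar cycloaddition of an azide to an alkyne.

Reading the partners off the drawing, no calculation needed yet. The azide is a chain of three nitrogens: N9 carries the benzene ring, N7 in the middle has the formal plus charge, and N2 at the far end has the formal minus charge. A cyano group sits on the benzene ring, para to N9. In the alkyne, C6 and C1 are joined by a triple bond; C6 carries the thiophene ring, attached through the ring carbon next to sulfur, and C1 carries the one hydrogen. The drawing pairs the chain end N2 with the hydrogen-bearing C1, and N9 with C6, the carbon that holds the thiophene.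

The product has a five-membered ring of three nitrogens and two carbons in an unbroken row. In it, N7-N2 and C6-C1 are still there as ring bonds. The benzene ring on N9 and the thiophene on C6 stand on neighbouring ring atoms, and C1 keeps its hydrogen.

Conventions for these notes: the level is B3LYP-D3(BJ)/def2-SVP in the gas phase, the energies are given in electronic energy and a barrier is counted from the complex of the two partners, unless something else is named. Also, the bond orders are of Wiberg's kind, in the IAO basis and the charges are IAO charges.

How high is the climb? The calculation gives a barrier of 21.2 kcal/mol in electronic energy above the complex of the two partners at B3LYP-D3(BJ)/def2-SVP in the gas phase. Right beside it stands a barrier of 26.1 kcal/mol in electronic energy above the complex of the two partners at ωB97M-V/def2-TZVP//B3LYP-D3(BJ)/def2-SVP in the gas phase.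

Where on the stretch does the transition state lie? The transition state is reached at 26% of the stretch of the path in which the bonds change. The two forming bonds have made 22% of their change in bond order at the transition state, on average: by that measure (under 40% early, over 60% late) it is early; where it lies on the way, in per cent of the stretch, is another measure.

The atoms to keep an eye on are N2 and C1, then N9 and C6. 25% of the way along the stretch of the path in which the bonds change, the electronic energy at B3LYP-D3(BJ)/def2-SVP in the gas phase lies 21.2 kcal/mol above the complex of the two partners; N9-C6 measures 2.38 Å (bond order 0.18), N2-C1 measures 2.06 Å (0.35).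

Do N9-C6 and N2-C1 change together or one after the other? Along the path N9-C6 lags behind N2-C1. N2-C1 is half changed at 42% of the stretch of the path in which the bonds change, and N9-C6 is half changed at 64% of that stretch. The path runs in one stage.

Now look again at C1 with N2 and C6 with N9. 76% of the way along the stretch of the path in which the bonds change, the electronic energy at B3LYP-D3(BJ)/def2-SVP in the gas phase lies 18.1 kcal/mol below the complex of the two partners; N9-C6 measures 1.82 Å (bond order 0.78), N2-C1 measures 1.41 Å (1.18). From the point at 76% of that stretch the energy has 40.2 kcal/mol yet to fall to the minimum at the product end of the path. Overall the calculation has a reaction energy of -58.3 kcal/mol in electronic energy between the minima at the two ends of the path at B3LYP-D3(BJ)/def2-SVP in the gas phase.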